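Here is how I read this one, as somebody who makes molecules for a living. The forecaster could see the two structures, the bonds that change, the level and the medium. It could not see any energy, length or bond order from the calculation. The step as drawn is `C[C:7](=[O:1])[N:6](c1ccc(C#N)cc1)[SiH3:4]>>C/[C:7]([O:1][SiH3:4])=[N:6]\c1ccc(C#N)cc1`. On the left, N6 carries the silyl group through Si4, an aryl ring with a cyano group in the para position, and the carbonyl carbon C7, which also holds O1 and a methyl group. On the right, Si4 sits on O1, and C7 keeps its methyl group and is double-bonded to N6. Si4-O1 forms and Si4-N6 breaks. C7-O1 drops to a single bond and N6-C7 rises to a double bond. The aryl ring and its cyano group stand the same on both sides. The step drawn here, read from left to right, is a 1,3-shift of a silyl group from nitrogen to oxygen.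

The forecaster pictured silicon sliding across the amide unit, with C7, O1, N6 and Si4 joined in a cycle. It reasoned that the cyano group would drain electron density from the lone pair on N6 through the ring. The forecaster thought that this weaker donor would leave Si4-N6 loosened and easy to stretch. It also reasoned that the methyl group on C7 would help O1 act as a nucleophile toward silicon. Silicon with only hydrogens on it should expand its coordination readily, and that should keep bond-making and bond-breaking well synchronized. The forecaster concluded that these effects should ease the barrier of a concerted shift. At the saddle point both bonds to silicon should be partly made or partly lost, each stretched past a normal single bond. The forecaster reasoned that the final Si4-O1 bond would be shorter than the starting Si4-N6 bond, so the forming bond should look slightly shorter than the breaking one even at a symmetric point. The forecaster judged the transition state central.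

Now to what the calculation gives. What follows is electronic energy at ωB97M-V/def2-TZVP on geometries from B3LYP-D3(BJ)/def2-SVP in the gas phase wherever nothing else is named, with each barrier counted from the reactant at its lowest located minimum. For the climb from the left-hand structure, the calculation gives a 10.2 kcal/mol barrier in electronic energy above the reactant at its lowest located minimum at ωB97M-V/def2-TZVP//B3LYP-D3(BJ)/def2-SVP in the gas phase. The blind forecast of 23.0 kcal/mol for the barrier in electronic energy above the reactant at its lowest located minimum at ωB97M-V/def2-TZVP//B3LYP-D3(BJ)/def2-SVP in the gas phase lies 12.8 kcal/mol over the calculated value. The energy balance of the step is a -0.2 kcal/mol reaction energy in electronic energy between the separate, relaxed molecules of the two sides at ωB97M-V/def2-TZVP//B3LYP-D3(BJ)/def2-SVP in the gas phase.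

The optimised saddle point has a single imaginary frequency of 275i cm-1, and the path runs in one stage. The bond to nitrogen starts from an Si4-N6 distance of 1.80 Å at the reactant end of the path, and the saddle point has an Si4-N6 distance of 2.04 Å at the transition state. The forecast of 2.10 Å for Si4-N6 is 0.06 Å longer than the calculated value and counts as a hit. On the oxygen side the end point is an Si4-O1 distance of 1.72 Å at the product end of the path, and the saddle point has an Si4-O1 distance of 1.94 Å at the transition state. The forecast of 2.00 Å for Si4-O1 is 0.06 Å longer than the calculated value and counts as a hit.

Next comes the bonding itself. By bond order is meant the Wiberg bond order in the IAO basis, by charge the IAO charge, at B3LYP-D3(BJ)/def2-SVP. Around silicon the saddle point shows Si4-O1 with a bond order of 0.44 at the transition state and Si4-N6 with a bond order of 0.45. Around C7 it shows N6-C7 with a bond order of 1.46 and C7-O1 with a bond order of 1.34. Si4-O1 has made 58% of its change in bond order, and Si4-N6 has made 45% of its change in bond order. The two forming and breaking bonds have made 52% of their change in bond order on average, with a synchronicity of 0.88 at the transition state. The blind forecast that the transition state would be central holds: the saddle point is central.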